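A: Here is the step: `C/[C:7](N)=[CH:6]\[CH:3](O)[OH:8]>>C[C:7](N)([OH:8])/[CH:6]=[CH:3]/O`. Start with C3. It carries a hydrogen and two hydroxyl groups, one of them the group with O8, and it is joined to C6.

B: And the other side of C6?

A: C6 carries one hydrogen and is double-bonded to C7. C7 carries a methyl group and an amino group.

B: What has to change to get across the arrow?

A: C7-O8 forms and C3-O8 breaks. C7-C6 drops to a single bond and C3-C6 rises to a double bond. C3 keeps its other hydroxyl group. At the transition state the reacting atoms C3, C6, C7 and O8 form a ring of four atoms.

B: What would one expect from the drawn structures alone, with no calculation at hand?

A: The forecaster reasoned that a concerted shift with the oxygen staying on one face would be electronically disfavoured. It argued that the path should borrow heavily from heterolysis.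

B: Borrow how?

A: The amino group on C7 should push its lone pair through C6 toward C3. The second hydroxyl group on C3 should help to loosen C3-O8. O8 would then depart as a hydroxide-like fragment and would settle onto C7.

B: Which bond does that put in front?

A: The forecaster concluded that the breaking of C3-O8 should lead and that the forming of C7-O8 should trail.

B: And the cost of all that?

A: The forecaster reasoned that such charge separation would be costly even within one molecule. It also thought that the amino push and the extra hydroxyl group would keep the barrier somewhat below that of a purely forbidden shift.

B: Where would the transition state sit, and what shape would the path have?

A: The transition state should sit roughly midway. The forecaster inferred that strong asynchrony would give two distinguishable stages through one transition state, a breaking stage and then a closing stage.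

B: Then let us walk the path. On what footing do the energies and bond orders stand?

A: Barriers are counted from the minimum at the reactant end of the path; unless something else is named they are given in electronic energy, in the gas phase, at B3LYP-D3(BJ)/def2-SVP. By bond order is meant the Wiberg bond order in the IAO basis, by charge the IAO charge.

B: Where does the transition state lie?

A: The transition state comes at 49% of the stretch of the path in which the bonds change. As for its place, the blind forecast that the transition state would be central holds: judged by how far the bond changes have come, the transition state is central.

B: What is there to look at in the molecule at that point?

A: The two bonds at O8, the one to C3 and the one to C7. At 49% of the stretch of the path in which the bonds change the electronic energy at B3LYP-D3(BJ)/def2-SVP in the gas phase is 55.0 kcal/mol above the minimum at the reactant end of the path, with C7-O8 at 2.18 Å (bond order 0.27), C3-O8 at 2.14 Å (0.30).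

B: How high is that climb, then?

A: The climb comes out as a barrier of 55.0 kcal/mol in electronic energy above the minimum at the reactant end of the path at B3LYP-D3(BJ)/def2-SVP in the gas phase. Beside it stands a barrier of 54.5 kcal/mol in electronic energy above the minimum at the reactant end of the path at ωB97M-V/def2-TZVP//B3LYP-D3(BJ)/def2-SVP in the gas phase. The blind forecast of 38.0 kcal/mol for the barrier in electronic energy above the minimum at the reactant end of the path at B3LYP-D3(BJ)/def2-SVP in the gas phase lies 17.0 kcal/mol under the calculated value.

B: Do C3-O8 and C7-O8 change together, or one after the other?

A: Each bond has its own mark along the stretch. C3-O8 reaches half of its change at 37% of the stretch of the path in which the bonds change, and C7-O8 reaches half of its change at 64% of that stretch. At the transition state, C7-O8 is less advanced than C3-O8. The sequence: the blind forecast that C3-O8 would change before C7-O8 along the path holds: along the path C3-O8 changes before C7-O8.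

B: And the shape of the whole change?

A: The forecast that the path would run in two stages does not hold: along the path the bonds change in one stage.

B: What remains to look at toward the far end of the stretch?

A: The same pair of bonds at O8, with the energy beside them. At 99% of the stretch of the path in which the bonds change the electronic energy at B3LYP-D3(BJ)/def2-SVP in the gas phase is 21.8 kcal/mol above the minimum at the reactant end of the path, with C7-O8 at 1.53 Å (bond order 0.84), C3-O8 at 2.45 Å (0.03). At 99% of that stretch the path is not yet at its end: the energy there lies 18.6 kcal/mol above the minimum at the product end of the path. The step as drawn has a reaction energy of 3.2 kcal/mol in electronic energy between the minima at the two ends of the path at B3LYP-D3(BJ)/def2-SVP in the gas phase.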